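The reactant side as drawn is an allyl cyanate: a trimethylsilylmethyl group on one end of a trans double bond, and on the other end a methylene group that carries the oxygen of a cyanate group. The labelled reaction is `C[Si](C)(C)C/[CH:4]=[CH:8]/[CH2:1][O:9][C:7]#[N:6]>>C[Si](C)(C)C[C@@H:4]([CH:8]=[CH2:1])[N:6]=[C:7]=[O:9]`. The product is an allylic isocyanate with a terminal vinyl group. N6-C4 forms and O9-C1 breaks, and the reacting atoms form a ring of six atoms at the transition state.

Reactant end of the path, transition state, product end: in that order, the labelled atoms' IAO charges, at B3LYP-D3(BJ)/def2-SVP, in e: N6 -0.32, -0.43, -0.31; C7 0.30, 0.34, 0.48; O9 -0.30, -0.40, -0.37; C1 -0.04, -0.11, -0.28; C8 -0.20, -0.19, -0.12; C4 -0.07, 0.02, 0.03.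

N6 is the terminal nitrogen of the cyanate group, triply bonded to C7 in the reactant as drawn and bound to nothing else. In the calculation, N6 is more negative at the transition state than at either end of the path: by 0.11 e than at the reactant end, by 0.12 e than at the product end. O9 is the oxygen that links the cyano carbon to the allylic methylene group, and among the labelled atoms N6 and O9 have become more negative on the way to the transition state, by 0.11 e and 0.10 e, more than any other.

The Wiberg bond orders (IAO basis, at B3LYP-D3(BJ)/def2-SVP) of the bonds that change, again at the reactant end of the path, the transition state and the product end: N6-C4 0.00, 0.14, 0.95; O9-C1 0.83, 0.33, 0.00; C7-O9 1.19, 1.50, 1.86; C1-C8 1.05, 1.44, 1.97; N6-C7 2.74, 2.42, 2.01; C8-C4 1.85, 1.49, 1.00.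

O9-C1 is the bond from the cyanate oxygen to the methylene carbon, and N6-C4 joins the nitrogen to the alkene carbon next to the silylmethyl group. Along the computed path, at the transition state O9-C1, which breaks, has gone through 61% of its change in bond order, the most among the bonds that form or break, and N6-C4, which forms, through 15%, the least. The transition state has a single imaginary frequency of 241i cm-1; of the stretching of the two forming and breaking bonds in that mode O9-C1 makes up the largest share, 68%. Added up over the changing bonds that end at one atom, the Wiberg orders at the reactant end of the path, at the transition state and at the product end come to: N6 (N6-C4 and N6-C7): 2.74, 2.56, 2.96, lowest at the transition state; O9 (O9-C1 and C7-O9): 2.02, 1.83, 1.86, at the transition state neither lowest nor highest by as much as 0.10. Where a labelled atom with two or more changing bonds is more negative at the transition state than at either end of the path, the sum of these bonds' orders is lowest at the transition state, by 0.10 or more against both ends, in 95 of every 100 such atoms in the steps computed for this set as this one was, neither lowest nor highest by that much in 5, and highest in 0; N6 belongs to the 95 with the lowest sum at the transition state.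

For the passage of the cyanate group from the oxygen-bound end of the allyl unit to the nitrogen-bound end, the calculation gives a barrier of 17.6 kcal/mol in electronic energy above the reactant at its lowest located minimum at ωB97M-V/def2-TZVP//B3LYP-D3(BJ)/def2-SVP in the gas phase.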